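What can be read off the drawing before any energy is asked for? In `C[N:6]([CH2:2][CH:7]=[CH2:4])[C:9](C(F)F)=[CH2:5]` the nitrogen N6 carries a methyl group, the allyl carbon C2 and the vinylic carbon C9. C9 in turn bears a difluoromethyl group and is doubly bonded to the methylene end C5. The allyl arm runs from C2 through C7 to the terminal methylene C4. On the way to `C/[N:6]=[C:9](\C(F)F)[CH2:5][CH2:4][CH:7]=[CH2:2]` the bond C5-C4 forms and N6-C2 breaks. C9-N6 rises to a double bond and so does C2-C7, whereas C5-C9 drops to a single bond, as does C7-C4. The reacting atoms form a ring of six atoms at the transition state, in a boat shape.

How high should such a saddle point lie? The forecaster reasoned that the neutral nitrogen could not become a stabilised ion. It thought the difluoromethyl group would pull electron density out of the enamine double bond, and that this should add to the barrier. The boat was expected to cost extra repulsion over a chair. For the reaction energy, the forecaster argued that a weak carbon-nitrogen single bond and a carbon-carbon double bond would be traded for a strong carbon-carbon single bond and a carbon-nitrogen double bond. It expected the imine side to be clearly the more stable one.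

A number needs its convention stated: energies are given in electronic energy at ωB97M-V/def2-TZVP//B3LYP-D3(BJ)/def2-SVP in the gas phase, unless something else is named, and a barrier is counted from the reactant at its lowest located minimum. The saddle point then stands at a barrier in electronic energy above the reactant at its lowest located minimum at ωB97M-V/def2-TZVP//B3LYP-D3(BJ)/def2-SVP in the gas phase that comes to 43.4 kcal/mol. On the height of that climb, the blind forecast of 34.0 kcal/mol for the barrier in electronic energy above the reactant at its lowest located minimum at ωB97M-V/def2-TZVP//B3LYP-D3(BJ)/def2-SVP in the gas phase lies 9.4 kcal/mol under the calculated value. Between the two sides the calculation finds a -4.8 kcal/mol reaction energy in electronic energy between the separate, relaxed molecules of the two sides at ωB97M-V/def2-TZVP//B3LYP-D3(BJ)/def2-SVP in the gas phase. The blind forecast of -18.0 kcal/mol for the reaction energy in electronic energy between the separate, relaxed molecules of the two sides at ωB97M-V/def2-TZVP//B3LYP-D3(BJ)/def2-SVP in the gas phase lies 13.2 kcal/mol under the calculated value.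

Which barrier is meant once the nuclei vibrate? For the zero-point step, going from electronic energy to electronic energy with zero-point energy at B3LYP-D3(BJ)/def2-SVP in the gas phase lowers the barrier, counted from the reactant at its lowest located minimum, by 1.5 kcal/mol. Next, going from electronic energy to enthalpy at B3LYP-D3(BJ)/def2-SVP in the gas phase lowers the barrier, counted from the reactant at its lowest located minimum, by 1.9 kcal/mol. The free energy of activation is the free energy of the transition state minus that of the reactant, thermal and entropic terms included. With harmonic modes, going from electronic energy to free energy (harmonic, 1 atm) at B3LYP-D3(BJ)/def2-SVP in the gas phase moves the barrier, counted from the reactant at its lowest located minimum, by 0.6 kcal/mol, which counts as about the same. With the low modes treated separately, going from electronic energy to free energy (low modes after Grimme, 1 atm) at B3LYP-D3(BJ)/def2-SVP in the gas phase moves the barrier, counted from the reactant at its lowest located minimum, by 0.8 kcal/mol, which counts as about the same.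

What does the choice of functional do on fixed geometries? Set side by side, keeping the structures of the saddle point and of the minima on both sides as B3LYP-D3(BJ)/def2-SVP gave them, the barrier in electronic energy above the reactant at its lowest located minimum in the gas phase is 38.7 kcal/mol at B3LYP-D3(BJ)/def2-SVP, 41.1 kcal/mol at PBE0-D3(BJ)/def2-SVP, 43.5 kcal/mol at ωB97X-D/6-311+G(d,p) and 43.4 kcal/mol at ωB97M-V/def2-TZVP. Taken singly, going from B3LYP-D3(BJ)/def2-SVP to PBE0-D3(BJ)/def2-SVP//B3LYP-D3(BJ)/def2-SVP, in electronic energy in the gas phase, raises the barrier, counted from the reactant at its lowest located minimum, by 2.4 kcal/mol. Likewise, going from B3LYP-D3(BJ)/def2-SVP to ωB97X-D/6-311+G(d,p)//B3LYP-D3(BJ)/def2-SVP, in electronic energy in the gas phase, raises the barrier, counted from the reactant at its lowest located minimum, by 4.8 kcal/mol. Which figure belongs to the molar standard state? There the computed result is a barrier in free energy (harmonic, 1 M) above the reactant at its lowest located minimum at ωB97M-V/def2-TZVP//B3LYP-D3(BJ)/def2-SVP in the gas phase that comes to 42.8 kcal/mol.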